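`CC(C)(c1cccc(Cl)c1)[S@@H+:7][SiH2-:2]`

Start with what the drawing commits to. S7 carries H7 and a formal positive charge, and it also carries a carbon that bears two methyl groups and a phenyl ring with a chlorine in the meta position. Si2, bound to S7, carries two hydrogens of its own and a formal negative charge. The step as drawn is `CC(C)(c1cccc(Cl)c1)[S@@H+:7][SiH2-:2]>>CC(C)(c1cccc(Cl)c1)[S:7][SiH3:2]`. On the right, the former H7 stands on Si2 and neither atom has a formal charge. One bond forms, Si2-H7, and one breaks, S7-H7. As drawn, from left to right, this step is a shift of a hydrogen from sulfur to silicon in the Lewis adduct of a silylene with a single thiol molecule, the second half of the insertion into the S-H bond, computed in the gas phase.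

None of this says what the passage costs. Two questions stay open. How high is the saddle point between these two structures? And how far does that number differ from level to level?

A sceptic asks next where the structures come from. The saddle point and the minima on both sides were optimised at B3LYP-D3(BJ)/def2-SVP, and every other level here is a single point on those geometries. The setting, unless another is named: electronic energy, B3LYP-D3(BJ)/def2-SVP, the gas phase, with a barrier measured from the reactant at its lowest located minimum. For the climb from the adduct to the saddle point, the calculation arrives at a 17.5 kcal/mol barrier above the reactant at its lowest located minimum, in electronic energy at B3LYP-D3(BJ)/def2-SVP in the gas phase. What separates the two ends of the path? Between them stands a -42.9 kcal/mol reaction energy between the reactant and the product, each at its lowest located minimum, in electronic energy at B3LYP-D3(BJ)/def2-SVP in the gas phase.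

Do these figures belong to one level alone? A test needs a second functional with the same basis set, PBE0-D3(BJ)/def2-SVP. The single point supplies a 17.4 kcal/mol barrier above the reactant at its lowest located minimum, in electronic energy at PBE0-D3(BJ)/def2-SVP//B3LYP-D3(BJ)/def2-SVP in the gas phase. For the two ends it supplies a -43.6 kcal/mol reaction energy between the reactant and the product, each at its lowest located minimum, in electronic energy at PBE0-D3(BJ)/def2-SVP//B3LYP-D3(BJ)/def2-SVP in the gas phase. How large is the shift in the barrier? Going from B3LYP-D3(BJ)/def2-SVP to PBE0-D3(BJ)/def2-SVP//B3LYP-D3(BJ)/def2-SVP, in electronic energy in the gas phase, moves the barrier, counted from the reactant at its lowest located minimum, by 0.1 kcal/mol: the two values count as about the same.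

Next comes M06-2X/def2-TZVP, with another functional and another basis set. Its single point brings a 19.6 kcal/mol barrier above the reactant at its lowest located minimum, in electronic energy at M06-2X/def2-TZVP//B3LYP-D3(BJ)/def2-SVP in the gas phase. The two ends now stand apart by a -45.5 kcal/mol reaction energy between the reactant and the product, each at its lowest located minimum, in electronic energy at M06-2X/def2-TZVP//B3LYP-D3(BJ)/def2-SVP in the gas phase. What remains to ask is the size and direction of this shift. Going from B3LYP-D3(BJ)/def2-SVP to M06-2X/def2-TZVP//B3LYP-D3(BJ)/def2-SVP, in electronic energy in the gas phase, raises the barrier, counted from the reactant at its lowest located minimum, by 2.1 kcal/mol.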